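`C[C:6](=[O:9])[C:1](C1OCCO1)=[C:4]=[O:8].C[C:3]#[C:2]C`

Each ketene carries a methyl group on C6, with O9 as the carbonyl oxygen there, and C4 is the ketene carbon bearing O8. C1 stands between C6 and C4, and it holds the one group that varies: a 1,3-dioxolan-2-yl group in `C[C:6](=[O:9])[C:1](=[C:4]=[O:8])C1OCCO1`, an oxazol-2-yl group in `C[C:6](=[O:9])[C:1](=[C:4]=[O:8])c1ncco1`. The alkyne `C[C:3]#[C:2]C` is the same in both members, with a methyl group on each of C2 and C3. Two bonds form, O9-C3 and C4-C2. Neither ends on C1, and the varied group sits next to C4, an atom that gains a bond.

What should this change do to the step? The forecaster reasoned that the saturated 1,3-dioxolan-2-yl group would be unable to conjugate with the ketene and would have a small effect on its accepting orbital. The forecaster expected the flat oxazol-2-yl ring to conjugate with the ketene and carbonyl system and to lower that orbital. That should make C4 more electrophilic toward C2 and should ease the formation of that bond. Stabilisation of the conjugated reactant should offset some of this gain. The forecaster concluded that the oxazol-2-yl member would have the lower barrier, and it guessed the size of the gap as well.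

How high are the two barriers? What follows is electronic energy at ωB97M-V/def2-TZVP on geometries from B3LYP-D3(BJ)/def2-SVP in the gas phase wherever nothing else is named, with each barrier counted from the complex of the two partners. The blind forecast that the oxazol-2-yl member would have the lower barrier holds: the barrier in electronic energy above the complex of the two partners at ωB97M-V/def2-TZVP//B3LYP-D3(BJ)/def2-SVP in the gas phase for the 1,3-dioxolan-2-yl member, 28.8 kcal/mol, is higher than that for the oxazol-2-yl member, 25.9 kcal/mol. The size of the gap comes next. The blind forecast of 2.0 kcal/mol for the gap by which the oxazol-2-yl member would lie below the other, both barriers taken in electronic energy above the complex of the two partners at ωB97M-V/def2-TZVP//B3LYP-D3(BJ)/def2-SVP in the gas phase, came out 0.9 kcal/mol too small, which counts as a hit. In the calculation, the barrier in electronic energy above the complex of the two partners at ωB97M-V/def2-TZVP//B3LYP-D3(BJ)/def2-SVP in the gas phase of the oxazol-2-yl member lies 2.9 kcal/mol below that of the 1,3-dioxolan-2-yl member.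

Now the transition states, from C4 outward. C4 stands next to the varied group, and the bond to ask about is C4-C2. C4-C2 at the transition state of the oxazol-2-yl member, 1.88 Å, is shorter than that bond at the transition state of the 1,3-dioxolan-2-yl member, 1.94 Å.

By bond order is meant the Wiberg bond order in the IAO basis, at B3LYP-D3(BJ)/def2-SVP. With that measure, how far has each bond come? C4-C2 is further along than O9-C3 at the transition state of the 1,3-dioxolan-2-yl member, and at the transition state of the oxazol-2-yl member, C4-C2 is further along than O9-C3. The mean share of their change in bond order that the two forming bonds have made at the transition state of the 1,3-dioxolan-2-yl member, 27%, and that at the transition state of the oxazol-2-yl member, 26%, are about the same. On how evenly the two bonds change, the synchronicity at the transition state of the oxazol-2-yl member, 0.34, is smaller than that at the transition state of the 1,3-dioxolan-2-yl member, 0.47. Along the path as a whole, the transition state is early in both members.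

Where does the step end? The reaction energy in electronic energy between the minima at the two ends of the path at ωB97M-V/def2-TZVP//B3LYP-D3(BJ)/def2-SVP in the gas phase for the 1,3-dioxolan-2-yl member, -49.5 kcal/mol, and that for the oxazol-2-yl member, -49.5 kcal/mol, are about the same.

One distance remains, that of the other new bond. O9-C3 at the transition state of the 1,3-dioxolan-2-yl member, 2.31 Å, is shorter than that bond at the transition state of the oxazol-2-yl member, 2.40 Å. Does the barrier go with the O9-C3 distance at the transition state? In this pair the lower barrier in electronic energy above the complex of the two partners at ωB97M-V/def2-TZVP//B3LYP-D3(BJ)/def2-SVP in the gas phase goes with the longer O9-C3 distance at the transition state.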